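How far is the reaction energy of this step corrected, and in which direction?

Start with what the drawing puts on the reacting atoms: `Brc1ccc([NH2+:3][BH3-:8])cc1.C/[CH:1]=[N:2]/C>>Brc1ccc([NH:3][BH2:8])cc1.C[CH2:1][NH:2]C`. On the left, the nitrogen N3 of `[BH3-:8][NH2+:3]c1ccc(Br)cc1` carries a formal positive charge, two hydrogens, H3 among them, and a phenyl ring with a bromine para to N3. The boron B8 bonded to it carries a formal negative charge and three hydrogens, H8 among them. Beside it stands `C/[CH:1]=[N:2]/C`, with a methyl group on each end of the C1-N2 double bond. The step drawn here, read from left to right, is a transfer of two hydrogens from an amine borane to an imine.

Take the two hydrogens one at a time. H3 leaves N3 for N2: H3-N3 breaks and H3-N2 forms. H8 leaves B8 for C1: B8-H8 breaks and H8-C1 forms. C1-N2 drops to a single bond. On the right, `[BH2:8][NH:3]c1ccc(Br)cc1` is an aminoborane: N3 keeps one hydrogen, B8 keeps two, and neither atom carries a formal charge. The other product, `C[CH2:1][NH:2]C`, is ethylmethylamine: C1 has become the methylene carbon of the ethyl group, with the former H8 as its second hydrogen, and N2 is a neutral amine nitrogen holding the former H3.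

In this class two molecules become two others; the two reaction energies told here are taken between the separate, relaxed molecules of the two sides, as the product side's energy less the reactant side's; everything here is at B3LYP-D3(BJ)/def2-SVP in the gas phase, the geometries and harmonic frequencies too; free energies are for ideal gases at 298.15 K, each species at 1 atm. The electronic reaction energy of this step, -31.3 kcal/mol, becomes -28.2 kcal/mol in free energy: the correction amounts to +3.1 kcal/mol. By itself the entropy term is +1.0 kcal/mol: no molecule is gained or lost, so little free motion is traded for vibration or back; the rest of the correction, +2.1 kcal/mol, is zero-point energy and thermal enthalpy. Taking every class together, over 2,071 computed steps in which two molecules become two others, none larger than 23 non-hydrogen atoms, the median correction is +1.9 kcal/mol, four in five from +0.1 kcal/mol to +3.7 kcal/mol; for a similar step of a class not counted here: add 1.9 kcal/mol to its electronic reaction energy; margin 1.8 kcal/mol. A step run backwards has the opposite correction, though, so that estimate holds only for steps like those counted. Within the class, over 127 counted steps, the correction has its median at +1.8 kcal/mol; +1.1 kcal/mol to +2.8 kcal/mol holds four of five; this step lies over that range. On a further step of the class the estimate of the reaction energy in free energy is its electronic reaction energy plus 1.8 kcal/mol, give or take 1.0 kcal/mol, as far as that range reaches from the median; such a margin covers the correction alone and says nothing of how accurate either reaction energy is. This step by the coarser rule: -29.4 kcal/mol, against -28.2 kcal/mol from the calculation, a gap of 1.2 kcal/mol, inside that rule's margin of 1.8 kcal/mol. With the class's median instead, -31.3 kcal/mol plus 1.8 kcal/mol makes -29.5 kcal/mol, 1.3 kcal/mol away from the computed -28.2 kcal/mol, outside the class's margin of 1.0 kcal/mol; on this step the rule by the count of molecules is the closer of the two.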